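`O=[C:8]([N:2]=[N+:4]=[N-:7])[c:3]1ccoc1`

C3-N2 has to form, while C3-C8 and N2-N4 have to break: these are the bonds at stake in `[N-:7]=[N+:4]=[N:2][C:8](=O)[c:3]1ccoc1`. What do the structures say about the atoms involved? C3 is a carbon of the five-membered ring, and in the reactant it is bonded to the carbonyl carbon C8. C8 carries the oxygen and also N2, the end of the chain N2, N4, N7. On the product side N2 sits on C3 and C8-N2 rises to a double bond. N4 and N7 leave as `N#N`, and the ring now bears the group of `O=C=Nc1ccoc1`. The step drawn here, read from left to right, is a Curtius rearrangement.

A sceptic asks next where any energy for this step comes from. The saddle point and the minima on both sides were optimised at B3LYP-D3(BJ)/def2-SVP, and every other level here is a single point on those geometries. So what has to be known? How high is the barrier at the geometry's own level, what is the reaction energy there, and what do the other levels give for each?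

What follows is electronic energy at B3LYP-D3(BJ)/def2-SVP in the gas phase wherever nothing else is named, with each barrier counted from the reactant at its lowest located minimum. For the step as drawn, the calculation finds a barrier of 40.7 kcal/mol in electronic energy above the reactant at its lowest located minimum at B3LYP-D3(BJ)/def2-SVP in the gas phase. Its two sides are separated by a reaction energy of -41.3 kcal/mol in electronic energy between the separate, relaxed molecules of the two sides at B3LYP-D3(BJ)/def2-SVP in the gas phase.

What becomes of these two numbers when only the basis set is exchanged? The answer for the climb is a barrier of 34.5 kcal/mol in electronic energy above the reactant at its lowest located minimum at B3LYP-D3(BJ)/def2-TZVP//B3LYP-D3(BJ)/def2-SVP in the gas phase. Stated as a shift, set against B3LYP-D3(BJ)/def2-SVP, B3LYP-D3(BJ)/def2-TZVP//B3LYP-D3(BJ)/def2-SVP lowers the barrier, counted from the reactant at its lowest located minimum, by 6.2 kcal/mol, both in electronic energy in the gas phase. The two sides now stand at a reaction energy of -45.3 kcal/mol in electronic energy between the separate, relaxed molecules of the two sides at B3LYP-D3(BJ)/def2-TZVP//B3LYP-D3(BJ)/def2-SVP in the gas phase.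

What about another functional, on the same geometries? Take M06-2X/6-31G(d). The saddle point comes out with a barrier of 37.0 kcal/mol in electronic energy above the reactant at its lowest located minimum at M06-2X/6-31G(d)//B3LYP-D3(BJ)/def2-SVP in the gas phase. As a shift, set against B3LYP-D3(BJ)/def2-SVP, M06-2X/6-31G(d)//B3LYP-D3(BJ)/def2-SVP lowers the barrier, counted from the reactant at its lowest located minimum, by 3.7 kcal/mol, both in electronic energy in the gas phase. The computed balance of the two sides is a reaction energy of -46.3 kcal/mol in electronic energy between the separate, relaxed molecules of the two sides at M06-2X/6-31G(d)//B3LYP-D3(BJ)/def2-SVP in the gas phase.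

And with that functional on a different basis set, M06-2X/6-311+G(d,p)? Here the step has a barrier of 34.3 kcal/mol in electronic energy above the reactant at its lowest located minimum at M06-2X/6-311+G(d,p)//B3LYP-D3(BJ)/def2-SVP in the gas phase. In terms of the shift, set against B3LYP-D3(BJ)/def2-SVP, M06-2X/6-311+G(d,p)//B3LYP-D3(BJ)/def2-SVP lowers the barrier, counted from the reactant at its lowest located minimum, by 6.4 kcal/mol, both in electronic energy in the gas phase. Its two sides are separated by a reaction energy of -50.0 kcal/mol in electronic energy between the separate, relaxed molecules of the two sides at M06-2X/6-311+G(d,p)//B3LYP-D3(BJ)/def2-SVP in the gas phase.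

One level remains to be checked. The calculation arrives at a barrier of 42.8 kcal/mol in electronic energy above the reactant at its lowest located minimum at ωB97X-D/def2-SVP//B3LYP-D3(BJ)/def2-SVP in the gas phase. For the two sides it has a reaction energy of -43.7 kcal/mol in electronic energy between the separate, relaxed molecules of the two sides at ωB97X-D/def2-SVP//B3LYP-D3(BJ)/def2-SVP in the gas phase. The shift has to be read with its direction: set against B3LYP-D3(BJ)/def2-SVP, ωB97X-D/def2-SVP//B3LYP-D3(BJ)/def2-SVP raises the barrier, counted from the reactant at its lowest located minimum, by 2.1 kcal/mol, both in electronic energy in the gas phase.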